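The first thought on seeing the structures would go to the azo bridge across a six-membered carbon ring. The step is drawn as `CN(C)[C@H]1C[C@H:2]2[CH:8]=[CH:5][C@@H:7]1[N:6]=[N:1]2>>CN(C)[C@H]1C[CH:2]=[CH:8][CH:5]=[CH:7]1.[N:1]#[N:6]`. The step drawn here, read from left to right, is a retro-Diels-Alder loss of dinitrogen from the bridged adduct of an azine and an alkene or allene. The drawing settles which bonds break: C2-N1 and N6-C7. N1 and N6 leave as dinitrogen, and C2, C8, C5 and C7 end up in a conjugated diene within the ring. In the same drawing C2-C8 and C7-C5 rise to double bonds and C5-C8 drops to a single bond. The dimethylamino group stands on the ring carbon next to C7.

What could be said before any calculation? The forecaster reasoned that dinitrogen was an exceptionally stable fragment to lose. It reasoned that a step with so large a driving force should have an early transition state. That transition state should resemble the reactant much more than the products. The two carbon-nitrogen bonds would need only some stretching before the energy turned downhill. The forecaster judged the molecule close to symmetric about its two bridgehead carbons, and it reasoned that the two bonds should be essentially equal in length. It expected the dimethylamino group to perturb them only slightly. For the height of the barrier the forecaster argued that an azo unit poised to become a triple bond should make this loss easier than the loss of an alkene. It guessed one figure for that barrier and one length for each breaking bond.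

Which lengths does the path start from? The optimised reactant has a C2-N1 distance of 1.53 Å at the reactant end of the path and an N6-C7 distance of 1.53 Å. How long is the first of these bonds at the saddle point? The calculation has a C2-N1 distance of 1.82 Å at the transition state. The forecast of 2.05 Å for C2-N1 is 0.23 Å longer than the calculated value. And the other breaking bond, at the other bridgehead? The same structure has an N6-C7 distance of 1.81 Å. The forecast of 2.07 Å for N6-C7 is 0.26 Å longer than the calculated value.

Lengths are one measure of a stretched bond, and the next question asks for another. By bond order is meant the Wiberg bond order in the IAO basis, by charge the IAO charge, at B3LYP-D3(BJ)/def2-SVP. On that measure the saddle point carries a C2-N1 bond order of 0.59 at the transition state and an N6-C7 bond order of 0.60. How far along is the change as a whole? The two breaking bonds have made 35% of their change in bond order on average. The blind forecast that the transition state would be early holds: the saddle point is early. Does either bond run ahead of the other? C2-N1 and N6-C7 are about equally far along at the transition state, with a synchronicity of 0.99 at the transition state. What of the path as a whole? Along the path the bonds change in one stage, and along the path C2-N1 and N6-C7 change together.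

The remaining bonds of the ring and the bridge still need checking. The ring shows a C2-C8 bond order of 1.25 at the transition state, a C7-C5 bond order of 1.25 and a C5-C8 bond order of 1.59. The bridge carries an N1-N6 bond order of 2.31. Is charge moved onto the nitrogens on the way? The reactant has -0.11 e on N1 at the reactant end of the path and -0.10 e on N6. The saddle point has -0.08 e on N1 at the transition state and -0.08 e on N6.

The last thing to ask about is energy: how much is there to gain, and how high is the pass? Unless something else is named, barriers are counted from the minimum at the reactant end of the path and given in electronic energy, in the gas phase, at ωB97M-V/def2-TZVP//B3LYP-D3(BJ)/def2-SVP. Across the whole step the calculation gives a reaction energy of -41.1 kcal/mol in electronic energy between the minima at the two ends of the path at ωB97M-V/def2-TZVP//B3LYP-D3(BJ)/def2-SVP in the gas phase. How much does the height depend on the functional? On the geometries optimised at B3LYP-D3(BJ)/def2-SVP, the saddle point's and those of the minima on both sides, the barrier in electronic energy above the minimum at the reactant end of the path in the gas phase comes to 5.8 kcal/mol at B3LYP-D3(BJ)/def2-SVP, 7.9 kcal/mol at M06-2X/def2-TZVP, 9.3 kcal/mol at PBE0-D3(BJ)/def2-SVP, 9.3 kcal/mol at ωB97X-D/def2-TZVP and 9.0 kcal/mol at ωB97M-V/def2-TZVP. The blind forecast of 22.0 kcal/mol for the barrier in electronic energy above the minimum at the reactant end of the path at ωB97M-V/def2-TZVP//B3LYP-D3(BJ)/def2-SVP in the gas phase lies 13.0 kcal/mol over the calculated value.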